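`COc1ccc([C:2](=O)[O:3]/[C:8](C)=[N:1]/C)cc1>>COc1ccc([C:2](=O)[N:1](C)[C:8](C)=[O:3])cc1`

`CC(C)C[C:2](=O)[O:3]/[C:8](C)=[N:1]/C>>CC(C)C[C:2](=O)[N:1](C)[C:8](C)=[O:3]`

As drawn, from left to right, either reaction is a Mumm rearrangement.

The one change between the two structures is the group on C2: a 4-methoxyphenyl ring in the 4-methoxyphenyl member, an isobutyl chain in the isobutyl member. Note to self: the rest of the two drawings is identical. Each reactant is an acyl imidate. C2 is a carbonyl carbon with a single bond to O3, O3 has a single bond to C8, and C8 carries a methyl group and a double bond to N1, which carries a methyl group of its own. The reacting atoms therefore make up the chain C2, O3, C8, N1.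

In the 4-methoxyphenyl member, C2 is bonded directly to a carbon of the benzene ring, and the methoxy group stands on the ring carbon opposite that one. In the isobutyl member, C2 is bonded to a methylene carbon, and next along comes a carbon carrying two methyl groups.

The drawn changes are the same for both: N1-C2 forms and O3-C2 breaks, C8-O3 rises to a double bond, and C8-N1 drops to a single bond. So the varied group sits directly on a reacting atom, C2, the carbon that gains the bond to N1 and loses the bond to O3.

In each product, N1 is bonded to three carbons: its methyl carbon, C2 and C8. C2 and C8 are both carbonyl carbons, with O3 now the carbonyl oxygen on C8. C2 still bears the varied group, and C8 still bears its methyl group.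

Two barriers that lie 1.0 kcal/mol or less apart count as too close to call; the level B3LYP-D3(BJ)/def2-SVP and the gas phase apply to every barrier here; for either member a barrier is the height above the reactant at its lowest located minimum; no structure is optimised anew for the other kind of energy: geometries and harmonic frequencies are those of B3LYP-D3(BJ)/def2-SVP; a free energy here means 298.15 K and an ideal gas at 1 atm for every molecule.

In electronic energy one finds a barrier of 21.9 kcal/mol for the 4-methoxyphenyl member and of 18.7 kcal/mol for the isobutyl member, a gap of 3.2 kcal/mol with the isobutyl member as the lower.

In free energy the calculation gives 20.6 kcal/mol for the 4-methoxyphenyl member and 18.0 kcal/mol for the isobutyl member: the two lie 2.6 kcal/mol apart, and the isobutyl member has the lower barrier.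

With the change of the kind of energy the 4-methoxyphenyl member's barrier moves by -1.3 kcal/mol and the isobutyl member's by -0.7 kcal/mol; the gap, the isobutyl member's barrier less the 4-methoxyphenyl member's, goes from -3.2 kcal/mol to -2.6 kcal/mol: a move of 0.6 kcal/mol.

Taking the counted pairs of the class together, 141 pairs of 117 reactions, the median size of a barrier's move is 0.3 kcal/mol, that of a gap's move 0.3 kcal/mol; 0.6 kcal/mol or less is the move of eight gaps in ten; among the 74 pairs with a called gap in electronic energy the order is the same in free energy for 69, the other way round for none and too close to call for 5; this pair is one of those counted.

Where a further pair of the class comes in, what the gap is in electronic energy serves as the estimate in free energy, and eight of ten stay within 0.6 kcal/mol of that; a single barrier moves no further here than a gap: 0.3 kcal/mol in the median against 0.3 kcal/mol; none of these numbers says how accurate the harmonic treatment is.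

This pair's own move of the gap, 0.6 kcal/mol, lies within the 0.6 kcal/mol that covers eight cases of ten; the order of the two holds, with the isobutyl member the lower in electronic energy as in free energy.

How often such an estimate holds was counted on some computed cases of the class; for further cases it may hold less often.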